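Two bonds form in `C/[N:9]=[N+:1](\C)[N-:7]C(=O)C(F)(F)F.C[C:3](CC#N)=[CH2:6]>>C[N:9]1[N:1](C)[N:7](C(=O)C(F)(F)F)[CH2:6][C@@:3]1(C)CC#N`: N9-C3 and N7-C6. N9-N1 drops to a single bond, and C3-C6 drops to a single bond. In the drawing, N1 carries the positive formal charge, N7 carries the negative formal charge and the trifluoroacetyl group, and N9 and N1 each bear a methyl group. On the alkene, C3 bears a methyl group and a cyanomethyl group, while C6 is a methylene end. Both formal charges are gone in the product, where N9, N1, N7, C6 and C3 make up a five-membered ring. The step drawn here, read from left to right, is a 1,3-dipolar cycloaddition of an azimine to an alkene.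

The saddle point of this step and the minima on both sides were optimised at B3LYP-D3(BJ)/def2-SVP, and each other level below is a single point on those geometries. The transition state has the endo shape, with the methyl group on C3 as the reference. Several questions stand open. How high is the barrier at the level of the geometry? What does each of the other levels give for the same saddle point? What energy separates the two sides of the equation? How wide is the gap between each barrier and the first one?

What follows is electronic energy at B3LYP-D3(BJ)/def2-SVP in the gas phase wherever nothing else is named, with each barrier counted from the separated molecules. The endo saddle point has a barrier in electronic energy above the separated molecules at B3LYP-D3(BJ)/def2-SVP in the gas phase that comes to 4.2 kcal/mol. Among the single points on these geometries, the calculation yields a barrier in electronic energy above the separated molecules at B3LYP/6-31G(d)//B3LYP-D3(BJ)/def2-SVP in the gas phase that comes to 15.9 kcal/mol. The next single point carries a barrier in electronic energy above the separated molecules at PBE0-D3(BJ)/def2-SVP//B3LYP-D3(BJ)/def2-SVP in the gas phase that comes to 3.4 kcal/mol. For the same saddle point there is also a barrier in electronic energy above the separated molecules at M06-2X/6-31G(d)//B3LYP-D3(BJ)/def2-SVP in the gas phase that comes to 7.3 kcal/mol. The remaining single point brings a barrier in electronic energy above the separated molecules at ωB97X-D/6-311+G(d,p)//B3LYP-D3(BJ)/def2-SVP in the gas phase that comes to 11.2 kcal/mol.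

Now the two sides of the equation, with the azimine and the alkene on the left and the ring on the right. Between them the calculation has a reaction energy of -41.8 kcal/mol in electronic energy between the separate, relaxed molecules of the two sides at B3LYP-D3(BJ)/def2-SVP in the gas phase. The first of the single points assigns them a reaction energy of -28.9 kcal/mol in electronic energy between the separate, relaxed molecules of the two sides at B3LYP/6-31G(d)//B3LYP-D3(BJ)/def2-SVP in the gas phase. Next comes a reaction energy of -49.4 kcal/mol in electronic energy between the separate, relaxed molecules of the two sides at PBE0-D3(BJ)/def2-SVP//B3LYP-D3(BJ)/def2-SVP in the gas phase. The series continues with a reaction energy of -48.0 kcal/mol in electronic energy between the separate, relaxed molecules of the two sides at M06-2X/6-31G(d)//B3LYP-D3(BJ)/def2-SVP in the gas phase. It closes with a reaction energy of -42.9 kcal/mol in electronic energy between the separate, relaxed molecules of the two sides at ωB97X-D/6-311+G(d,p)//B3LYP-D3(BJ)/def2-SVP in the gas phase.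

There remains the gap between each barrier and the one at the level of the geometry, taken in the same order. To begin the series, going from B3LYP-D3(BJ)/def2-SVP to B3LYP/6-31G(d)//B3LYP-D3(BJ)/def2-SVP, in electronic energy in the gas phase, raises the barrier, counted from the separated molecules, by 11.7 kcal/mol. For the next single point, going from B3LYP-D3(BJ)/def2-SVP to PBE0-D3(BJ)/def2-SVP//B3LYP-D3(BJ)/def2-SVP, in electronic energy in the gas phase, moves the barrier, counted from the separated molecules, by 0.7 kcal/mol, which counts as about the same. In the third case, going from B3LYP-D3(BJ)/def2-SVP to M06-2X/6-31G(d)//B3LYP-D3(BJ)/def2-SVP, in electronic energy in the gas phase, raises the barrier, counted from the separated molecules, by 3.1 kcal/mol. Finally, going from B3LYP-D3(BJ)/def2-SVP to ωB97X-D/6-311+G(d,p)//B3LYP-D3(BJ)/def2-SVP, in electronic energy in the gas phase, raises the barrier, counted from the separated molecules, by 7.1 kcal/mol.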